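`C[C:4](=[S:1])[O:2][c:7]1cccc(-c2cccc(C#N)c2)c1`

At the transition state of this step, which of the two bonds at the ring carbon C7 has come further, the one being made or the one being lost? The step as drawn is `C[C:4](=[S:1])[O:2][c:7]1cccc(-c2cccc(C#N)c2)c1>>C[C:4]([S:1][c:7]1cccc(-c2cccc(C#N)c2)c1)=[O:2]`. As drawn, from left to right, this step is a 1,3 shift of an aryl group from oxygen to sulfur in O-aryl thiono compounds.

The structures set out what has to change. On the left, the aromatic carbon C7 is bonded to O2, and O2 is bonded to C4, which carries a methyl group and a double bond to S1. On the right, C7 is bonded to S1, and C4 carries a double bond to O2. C7-S1 forms and C7-O2 breaks. O2-C4 rises to a double bond, and C4-S1 drops to a single bond. Both ring positions next to C7 carry hydrogen. A second aryl ring stands meta to C7, and it bears a cyano group meta to the link between the rings.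

As reference lengths, the calculation has C7-O2 at 1.39 Å at the reactant end of the path and C7-S1 at 1.78 Å at the product end of the path. How long are these two bonds at the saddle point? The optimised structure has 2.29 Å for C7-S1 and 1.87 Å for C7-O2 at the transition state. Which bond carries the motion across it? The saddle point has a single imaginary frequency of 571i cm-1, and of the stretching of the two forming and breaking bonds in the imaginary mode, C7-O2 makes up 73%.

How far has each bond come? Here, by bond order is meant the Wiberg bond order in the IAO basis, by charge the IAO charge, at B3LYP-D3(BJ)/def2-SVP. C7-S1 has made 53% of its change in bond order at the transition state, and C7-O2 has made 55% of its change in bond order. C7-O2 and C7-S1 are about equally far along at the transition state. Around C4, the same structure has a bond order of 1.49 for O2-C4 at the transition state and a bond order of 1.37 for C4-S1. Where does this point lie between reactant and product? This is a central transition state.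

What happens to the charge on the two atoms that exchange C7? The calculation places -0.28 e on O2 at the reactant end of the path and -0.35 e on O2 at the transition state. For the incoming sulfur, the values are -0.15 e on S1 at the reactant end of the path and -0.04 e on S1 at the transition state.

Does an intermediate interrupt the path? The path runs in one stage.

How high is the climb, and where does the step end? What follows is free energy (low modes after Grimme, 1 M) at ωB97M-V/def2-TZVP on geometries from B3LYP-D3(BJ)/def2-SVP in the gas phase, with each barrier counted from the reactant at its lowest located minimum, wherever nothing else is named. The calculation gives a barrier of 41.7 kcal/mol at ωB97M-V/def2-TZVP//B3LYP-D3(BJ)/def2-SVP in the gas phase, in free energy (low modes after Grimme, 1 M), above the reactant at its lowest located minimum. The step closes with a reaction energy of -13.2 kcal/mol at ωB97M-V/def2-TZVP//B3LYP-D3(BJ)/def2-SVP in the gas phase, in free energy (low modes after Grimme, 1 M), between the reactant and the product, each at its lowest located minimum.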